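In `C1CC1[N+:2](=[CH2:5])[O-:1].C/[CH:9]=[N:7]/C>>C[C@H:9]1[O:1][N:2](C2CC2)[CH2:5][N:7]1C`, C5-N7 and O1-C9 have to be made, and the double bonds C5-N2 and N7-C9 each drop to a single bond. As drawn, from left to right, this step is a 1,3-dipolar cycloaddition of a nitrone to an imine. The nitrone `[CH2:5]=[N+:2]([O-:1])C1CC1` has three atoms at work: O1 with the formal negative charge, N2 with the formal positive charge, and C5, a methylene end. N2 also carries a cyclopropyl group, a ring of three carbons. The imine `C/[CH:9]=[N:7]/C` offers C9 and N7 as its two reacting atoms; C9 carries a methyl group and one hydrogen, and N7 carries a methyl group. In the product `C[C@H:9]1[O:1][N:2](C2CC2)[CH2:5][N:7]1C` the new ring runs through O1, N2, C5, N7 and C9, and the formal charges are gone. N2 is now a neutral nitrogen with single bonds to O1, C5 and the cyclopropyl group. C9 is a new stereocentre, bearing O1, N7, a methyl group and a hydrogen, and C5 is a methylene between two nitrogens. In this class two molecules meet at the saddle point; its barriers here are measured from the separated molecules, at B3LYP-D3(BJ)/def2-SVP, gas phase, on that level's own geometries and harmonic frequencies. The transition state computed for this step is the endo one; the exo one lies lower in energy. Zero-point energy is what a molecule's vibrations keep at absolute zero; a barrier takes in its change from starting point to saddle point. This step has an electronic barrier of 15.5 kcal/mol; with zero-point energy it stands at 17.5 kcal/mol: a correction of +2.0 kcal/mol. +2.0 kcal/mol is the median correction over 64 of the class's steps, and +1.6 kcal/mol to +2.2 kcal/mol holds four in five of them; the step told here lies inside that range. A margin of 0.4 kcal/mol around the electronic barrier plus 2.0 kcal/mol took in at least four in five of these steps: keep it for a further step. Here: 17.5 kcal/mol by the sum, 17.5 kcal/mol by the calculation: 0.0 kcal/mol apart, inside the margin.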